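Student: When somebody quotes a barrier for this ring closure, how firmly is that number tied to the level of theory it came from?

Tutor: Let us begin with what the drawing shows. The open chain is `C[C:7](/[CH:9]=[CH:1]\O)=[CH:3]\N`. C1 is one end of the reacting chain and carries the hydroxyl group. C3 is the other end and carries the amino group. Between them stand C9, which bears only a hydrogen, and C7, which bears the methyl group. The closed form is `C[C:7]1=[CH:9][C@@H:1](O)[C@H:3]1N`. To get there, C1-C3 forms as a new bond. C7-C3 drops to a single bond and C1-C9 drops to a single bond, while C7-C9 rises to a double bond. The two carbons that join become stereocentres, one with the hydroxyl group and one with the amino group. At the saddle point the reacting atoms form a ring of four atoms, C1, C9, C7 and C3.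

Now to the energies. A word on conventions comes before any number: energies are given in electronic energy at B3LYP-D3(BJ)/def2-SVP in the gas phase, unless something else is named, and a barrier is counted from the minimum at the reactant end of the path. The saddle point and the minima on both sides of it were optimised at that level, and every other level named below is a single point on those structures. How high is the climb at the geometry's own level? For this closure the calculation finds a 45.9 kcal/mol barrier in electronic energy above the minimum at the reactant end of the path at B3LYP-D3(BJ)/def2-SVP in the gas phase. What does the ring cost once it is closed? The answer is a reaction energy of 15.1 kcal/mol in electronic energy between the minima at the two ends of the path at B3LYP-D3(BJ)/def2-SVP in the gas phase.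

What happens to the number with the dispersion term left out? The single points yield a 46.4 kcal/mol barrier in electronic energy above the minimum at the reactant end of the path at B3LYP/def2-SVP//B3LYP-D3(BJ)/def2-SVP in the gas phase. Set against the geometry's own level, going from B3LYP-D3(BJ)/def2-SVP to B3LYP/def2-SVP//B3LYP-D3(BJ)/def2-SVP, in electronic energy in the gas phase, moves the barrier, counted from the minimum at the reactant end of the path, by 0.5 kcal/mol, which counts as about the same.

Next come the two levels with the other basis set. One of them puts the closure at a 47.0 kcal/mol barrier in electronic energy above the minimum at the reactant end of the path at M06-2X/def2-TZVP//B3LYP-D3(BJ)/def2-SVP in the gas phase, along with a reaction energy of 12.6 kcal/mol in electronic energy between the minima at the two ends of the path at M06-2X/def2-TZVP//B3LYP-D3(BJ)/def2-SVP in the gas phase. The remaining level has a 45.7 kcal/mol barrier in electronic energy above the minimum at the reactant end of the path at ωB97M-V/def2-TZVP//B3LYP-D3(BJ)/def2-SVP in the gas phase, and for the closed ring a reaction energy of 10.2 kcal/mol in electronic energy between the minima at the two ends of the path at ωB97M-V/def2-TZVP//B3LYP-D3(BJ)/def2-SVP in the gas phase. How does that barrier stand against the one we started from? Here going from B3LYP-D3(BJ)/def2-SVP to ωB97M-V/def2-TZVP//B3LYP-D3(BJ)/def2-SVP, in electronic energy in the gas phase, moves the barrier, counted from the minimum at the reactant end of the path, by 0.2 kcal/mol, which counts as about the same.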